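In `[CH2:7]=[NH+:4][CH2-:6].C/[CH:3]=[CH:1]/C1OCCO1>>C[C@H:3]1[CH2:7][NH:4][CH2:6][C@@H:1]1C1OCCO1`, the reacting carbon C3 carries a methyl group and its neighbour C1 carries a dioxolane ring. On the other molecule, C6 and C7 are plain methylene ends on either side of N4, which bears a hydrogen and the positive charge, while C6 is drawn with the negative charge.

The step drawn here, read from left to right, is a 1,3-dipolar cycloaddition of an azomethine ylide to an alkene.

Partner A is `[CH2:7]=[NH+:4][CH2-:6]`, which bears N4, C6 and C7, and partner B is `C/[CH:3]=[CH:1]/C1OCCO1`, which bears C1 and C3. Two bonds form, C7-C3 and C6-C1, and these close a new ring that holds C1, C3, C6, C7 and N4. The C3-C1 double bond drops to a single bond, and so does the C7-N4 double bond. The methyl group and the dioxolane ring stay on in the product as side groups.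

Partner A carries no substituent on either end. The forecaster reasoned that any difference between the two new bonds would have to come from partner B. It thought that neither the methyl group nor the dioxolane ring would pull the double bond strongly to one side. It reasoned that the dioxolane ring would hold C6 back from C1, so C7-C3 should be the shorter of the two and further along. The forecaster judged partner A a very reactive molecule, and it thought that the binding of the complex and the dioxolane ring would each add to the barrier.

At the transition state the optimised structure has 2.44 Å for C7-C3 and 2.56 Å for C6-C1 at the transition state. The forecast of 2.20 Å for C7-C3 turned out 0.24 Å too short. For the other forming bond, the forecast of 2.32 Å for C6-C1 turned out 0.24 Å too short.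

Charges and bond orders come in now, and the charges are IAO charges and the bond orders are of Wiberg's kind, in the IAO basis, at B3LYP-D3(BJ)/def2-SVP. How far have the new bonds come at this point? The bond order of C7-C3 at the transition state, 0.26, and that of C6-C1, 0.22, are about the same. In terms of progress, C7-C3 has made 24% of its change in bond order at the transition state, and C6-C1 has made 21% of its change in bond order. On the balance between the two, the blind forecast that C7-C3 would be further along than C6-C1 at the transition state does not hold: C7-C3 and C6-C1 are about equally far along at the transition state. The old bonds in the two partners still show a C3-C1 bond order of 1.64 at the transition state and a C7-N4 bond order of 1.32. The structure has a synchronicity of 0.92 at the transition state, and the transition state is early. The path has a single stage.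

Which partner supplies electrons on the way there? Partner A has given up 0.13 e of charge at the transition state, and partner B has taken up 0.13 e of charge at the transition state.

Next come the energies, and the level is ωB97M-V/def2-TZVP//B3LYP-D3(BJ)/def2-SVP in the gas phase, the energies are given in electronic energy and a barrier is counted from the complex of the two partners, unless something else is named. This step's numbers are for its endo transition state, which lies above the exo one. On the orbital side, the gap from the HOMO of partner A to the LUMO of partner B at B3LYP-D3(BJ)/def2-SVP, 4.5 eV, is smaller than the gap from the HOMO of partner B to the LUMO of partner A at B3LYP-D3(BJ)/def2-SVP, 7.0 eV. What does it cost to bend each partner into shape? Here the electronic distortion energy of partner A at B3LYP-D3(BJ)/def2-SVP in the gas phase, 5.2 kcal/mol, and that of partner B, 5.8 kcal/mol, are about the same. The two bent partners then meet with an electronic interaction energy of -13.4 kcal/mol between the two distorted partners at the transition state at B3LYP-D3(BJ)/def2-SVP in the gas phase.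

How high is the climb? The calculation gives a barrier of 5.5 kcal/mol in electronic energy above the complex of the two partners at ωB97M-V/def2-TZVP//B3LYP-D3(BJ)/def2-SVP in the gas phase. The blind forecast of 13.0 kcal/mol for the barrier in electronic energy above the complex of the two partners at ωB97M-V/def2-TZVP//B3LYP-D3(BJ)/def2-SVP in the gas phase turned out 7.5 kcal/mol too high.

Where does the step end? The pyrrolidine product lies at the close of the path, with a reaction energy that comes to -68.7 kcal/mol in electronic energy between the minima at the two ends of the path at ωB97M-V/def2-TZVP//B3LYP-D3(BJ)/def2-SVP in the gas phase.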